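On seeing `[C:5](=[CH2:6])(c1c(-c2ccc(c(c2)F)F)c(OC)c(c(OC)c1)OC)c1ccc(cc1)OC.[N:2]([CH2:9])(C)C>>[N:2]([CH2:9][CH2:6][C:5](c1ccc(OC)cc1)c1c(c(OC)c(c(OC)c1)OC)-c1ccc(c(c1)F)F)(C)C`, the forecaster reasoned that the unpaired electron should land on C5 and spread into the aryl rings. As drawn, the step is an attack of a carbon radical on the methylene carbon of a vinyl arene. What has to be known before anyone names a barrier? The driving force, to begin with. The forecaster expected a clearly exothermic step. It concluded that such a step would have an early transition state.

And what of the attacking radical? The forecaster reasoned that the nitrogen lone pair would stabilise it. That stabilisation should cost driving force and put the barrier above that for methyl addition to a styrene. Could the alkene help? The forecaster expected little polar help, because both the para-methoxyphenyl ring and the trimethoxyaryl ring should donate electrons. How much delocalisation is available at the transition state? The forecaster argued that the ring bearing the biaryl substituent could not lie coplanar with the alkene. The para-methoxyphenyl ring would then have to carry the benzylic stabilisation, which should limit the benefit to the transition state. What about the attraction between the two partners? The forecaster assumed that some of it would be lost at the saddle point, and that this loss would add to the barrier. And the forming bond? The forecaster inferred that an early transition state would leave C6-C9 long, perhaps slightly stretched by the stabilised radical.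

Each of these claims now needs a number. A neural network potential named OrbMol v2 gave both energies and geometries. Gas-phase electronic energy is meant, measured from the complex of both partners.

How much energy separates the two sides of the step? The computation gives a reaction energy that comes to -23.4 kcal/mol between the two end minima. How high is the barrier between them? The step requires a barrier of 6.3 kcal/mol. The blind guess of 9.0 kcal/mol for the barrier turned out 2.7 kcal/mol too high. The barrier starts from one conformer and arrangement of the partners, and a lower one is not ruled out.

What do the lengths say about the alkene? Its carbon-carbon bond, drawn double in the substrate, becomes single in the product. The optimised structures have C6-C5 at 1.33 Å at the start of the path, C6-C5 measuring 1.36 Å at the saddle point and C6-C5 measuring 1.50 Å at the path's product end. Is the bond to nitrogen touched as well? The same three structures give N2-C9 of length 1.37 Å in the path's first minimum, N2-C9 measuring 1.38 Å at the saddle and N2-C9 measuring 1.45 Å at the path's product end. What of the new bond itself? Here the optimised geometries give C6-C9 of length 1.56 Å at the end of the path and C6-C9 measuring 2.35 Å at the saddle point. The forecast of 2.30 Å for C6-C9 ended up 0.05 Å too short. The potential was built to copy ωB97M-V/def2-TZVPD.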